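The starting material `C[C@H:7]1[CH:4]=[C:8](c2cccc(Cl)c2)[CH2:1][N:5]=[N:6]1` is a six-membered ring with two neighbouring nitrogen atoms joined by a double bond. N6 is bonded to C7, which bears a methyl group and one hydrogen. N5 is bonded to C1, a methylene carbon. Between C7 and C1 stand C4, which bears one hydrogen, and C8, which carries a chlorophenyl group. C4 and C8 share the ring's carbon-carbon double bond.

Which bonds change? Two bonds break, C7-N6 and C1-N5. N5-N6 rises to a triple bond, and the two nitrogen atoms leave as dinitrogen. C7-C4 and C8-C1 each rise to a double bond, and C4-C8 drops to a single bond. The chain that remains carries the methyl group at C7 and the chlorophenyl group at C8. Written with labels, the E-alkene reaction is `C[C@H:7]1[CH:4]=[C:8](c2cccc(Cl)c2)[CH2:1][N:5]=[N:6]1>>C/[CH:7]=[CH:4]/[C:8](c1cccc(Cl)c1)=[CH2:1].[N:5]#[N:6]`.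

Where is the fork? The list of changing bonds is the same on both paths. They go by the geometry of the new C7-C4 double bond: the E-alkene path ends in `C=C(/C=C/C)c1cccc(Cl)c1` and the Z-alkene path in `C=C(/C=C\C)c1cccc(Cl)c1`.

What should separate the two? The forecaster pictured the methyl group on C7 turned outward from the developing diene on one path and inward toward C1 and C8 on the other. The outward position would go with the E-alkene and the inward one with the Z-alkene. The inward methyl group would come close to the hydrogens on C1 and, the forecaster mistakenly thought, to the chlorophenyl group on C8, which the ring in fact holds pointing away from the methyl group. The forecaster reasoned that this contact would grow as C7-N6 lengthened. The forecaster argued that the electronic situation would be the same on both paths, since the methyl group would be a weak donor either way. The forecaster expected that the E-alkene path would have the lower barrier, and it guessed a definite size for the gap.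

What follows is electronic energy at ωB97M-V/def2-TZVP on geometries from B3LYP-D3(BJ)/def2-SVP in the gas phase wherever nothing else is named, with each barrier counted from the reactant at its lowest located minimum. On the order of the two barriers, the blind forecast that the E-alkene path would have the lower barrier holds: the barrier in electronic energy above the reactant at its lowest located minimum at ωB97M-V/def2-TZVP//B3LYP-D3(BJ)/def2-SVP in the gas phase on the Z-alkene path, 17.8 kcal/mol, is higher than that on the E-alkene path, 12.3 kcal/mol. The blind forecast of 3.0 kcal/mol for the gap by which the E-alkene path would lie below the other, both barriers taken in electronic energy above the reactant at its lowest located minimum at ωB97M-V/def2-TZVP//B3LYP-D3(BJ)/def2-SVP in the gas phase, came out 2.5 kcal/mol too small.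

How do the two saddle points look? Bond orders are Wiberg bond orders in the IAO basis, at B3LYP-D3(BJ)/def2-SVP. The E-alkene path shows C7-N6 at 1.90 Å and C1-N5 at 1.76 Å at the E-alkene transition state, with a synchronicity of 0.88 at the E-alkene transition state. The Z-alkene path shows C7-N6 at 1.90 Å and C1-N5 at 1.82 Å at the Z-alkene transition state, with a synchronicity of 0.94 at the Z-alkene transition state. C7-N6 and C1-N5 are about equally far along at the Z-alkene transition state.

Which path does the calculation favour? The E-alkene path is favoured over the Z-alkene path, of the paths computed. In numbers, the barrier in electronic energy above the reactant at its lowest located minimum at ωB97M-V/def2-TZVP//B3LYP-D3(BJ)/def2-SVP in the gas phase of the Z-alkene path lies 5.5 kcal/mol above that of the E-alkene path.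

Where do the two saddle points part? The two paths are about the same in the C7-N6 distance and the mean share of their change in bond order that the two breaking bonds have made, all at the transition state. Turning to the other breaking bond, C1-N5 at the Z-alkene transition state, 1.82 Å, is longer than that bond at the E-alkene transition state, 1.76 Å. As for the balance between the two breaking bonds, the synchronicity at the Z-alkene transition state, 0.94, is larger than that at the E-alkene transition state, 0.88.

What of the separated products? On that side of the reaction, the reaction energy in electronic energy between the separate, relaxed molecules of the two sides at ωB97M-V/def2-TZVP//B3LYP-D3(BJ)/def2-SVP in the gas phase on the E-alkene path, -35.4 kcal/mol, is lower than that on the Z-alkene path, -33.3 kcal/mol.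

And the method behind the geometries? The barrier in electronic energy above the reactant at its lowest located minimum at B3LYP-D3(BJ)/def2-SVP in the gas phase on the Z-alkene path, 13.9 kcal/mol, is higher than that on the E-alkene path, 9.0 kcal/mol.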